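`O=[C:6]=[CH:5]Cl.C[C:8](F)=[C:4]=O`

Look first at what sits on the reacting carbons. C5 carries a chlorine and a hydrogen and is double-bonded to C6, the carbonyl carbon of its ketene. C8 carries a fluorine and a methyl group and is double-bonded to C4, the carbonyl carbon of the other ketene. The step as drawn is `O=[C:6]=[CH:5]Cl.C[C:8](F)=[C:4]=O>>C[C@@:8]1(F)[C:6](=O)[C@@H:5](Cl)[C:4]1=O`. As drawn, from left to right, this step is a [2+2] cycloaddition of two ketenes to a cyclobutane-1,3-dione. Two bonds form, C5-C4 and C6-C8, and they close a four-membered ring. C5-C6 drops to a single bond, and so does C8-C4.

From these structures one would expect both new bonds to form in one step, with one running ahead of the other. The forecaster reasoned that a nearly perpendicular approach would soften the usual penalty for a four-center closure. The forecaster thought that chlorine and fluorine would stabilize the developing charge separation. It expected the methyl group on C8 to make the second bond harder to close. The forecaster argued that swapping two carbon-carbon pi bonds for two sigma bonds should pay off strongly. The four-membered ring and the lost stabilization of the two ketenes should take back part of that gain.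

Energies are given in electronic energy at ωB97M-V/def2-TZVP//B3LYP-D3(BJ)/def2-SVP in the gas phase, unless something else is named, and a barrier is counted from the separated molecules. The saddle point of the step shows an 8.6 kcal/mol barrier in electronic energy above the separated molecules at ωB97M-V/def2-TZVP//B3LYP-D3(BJ)/def2-SVP in the gas phase. As for the height of the climb, the blind forecast of 27.0 kcal/mol for the barrier in electronic energy above the separated molecules at ωB97M-V/def2-TZVP//B3LYP-D3(BJ)/def2-SVP in the gas phase lies 18.4 kcal/mol over the calculated value.

Zero-point energy is the vibrational energy a molecule keeps even in its lowest state. That term brings a 9.4 kcal/mol barrier in electronic energy with zero-point energy above the separated molecules at ωB97M-V/def2-TZVP//B3LYP-D3(BJ)/def2-SVP in the gas phase. Next comes an 8.9 kcal/mol barrier in enthalpy above the separated molecules at ωB97M-V/def2-TZVP//B3LYP-D3(BJ)/def2-SVP in the gas phase. The move to free energy shows a 21.8 kcal/mol barrier in free energy (harmonic, 1 atm) above the separated molecules at ωB97M-V/def2-TZVP//B3LYP-D3(BJ)/def2-SVP in the gas phase. Low modes treated after Grimme give a 22.3 kcal/mol barrier in free energy (low modes after Grimme, 1 atm) above the separated molecules at ωB97M-V/def2-TZVP//B3LYP-D3(BJ)/def2-SVP in the gas phase. A change of standard state gives a 20.4 kcal/mol barrier in free energy (low modes after Grimme, 1 M) above the separated molecules at ωB97M-V/def2-TZVP//B3LYP-D3(BJ)/def2-SVP in the gas phase. The harmonic treatment there has a 19.9 kcal/mol barrier in free energy (harmonic, 1 M) above the separated molecules at ωB97M-V/def2-TZVP//B3LYP-D3(BJ)/def2-SVP in the gas phase.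

Each barrier so far starts from the separated molecules. The other starting point is the complex of the two partners, the minimum at the reactant end of the path. Counted from there, the calculation finds an 11.4 kcal/mol barrier in electronic energy above the complex of the two partners at ωB97M-V/def2-TZVP//B3LYP-D3(BJ)/def2-SVP in the gas phase. The same starting point carries a 13.4 kcal/mol barrier in free energy (low modes after Grimme, 1 atm) above the complex of the two partners at ωB97M-V/def2-TZVP//B3LYP-D3(BJ)/def2-SVP in the gas phase.

Now to where the step leads. The step shows a -37.2 kcal/mol reaction energy in electronic energy between the minima at the two ends of the path at ωB97M-V/def2-TZVP//B3LYP-D3(BJ)/def2-SVP in the gas phase. The same path also has a -34.3 kcal/mol reaction energy in electronic energy between the minima at the two ends of the path at B3LYP-D3(BJ)/def2-SVP in the gas phase. The two sides show a -40.1 kcal/mol reaction energy in electronic energy between the separate, relaxed molecules of the two sides at ωB97M-V/def2-TZVP//B3LYP-D3(BJ)/def2-SVP in the gas phase. The blind forecast of -27.0 kcal/mol for the reaction energy in electronic energy between the separate, relaxed molecules of the two sides at ωB97M-V/def2-TZVP//B3LYP-D3(BJ)/def2-SVP in the gas phase lies 13.1 kcal/mol over the calculated value.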